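The groups at the reacting atoms can be read straight off the drawing: `[CH2:6]=[S+:3][O-:4].CCOC(=O)[C:1]#[CH:7]>>CCOC(=O)[C:1]1=[CH:7][O:4][S:3][CH2:6]1`. The step drawn here, read from left to right, is a 1,3-dipolar cycloaddition of a sulfine (a thiocarbonyl oxide) to an alkyne. On the left stands the sulfine `[CH2:6]=[S+:3][O-:4]`, a chain of three atoms. C6 at one end is a methylene carbon with two hydrogens, doubly bonded to S3; S3 in the middle carries the formal positive charge, and O4 at the other end carries the formal negative charge and has no other neighbour. Its partner `CCOC(=O)[C:1]#[CH:7]` is a terminal alkyne: the triple bond runs between C1 and C7, C1 bears the ethyl ester group through the carbonyl carbon of that ester, and C7 bears a single hydrogen. On the right stands `CCOC(=O)[C:1]1=[CH:7][O:4][S:3][CH2:6]1`, a neutral ring of five atoms holding one sulfur, one oxygen and three carbons, with the ethyl ester group as its one substituent. Two bonds are new on the product side: C6-C1 joins the methylene carbon to the ester-bearing carbon, and O4-C7 joins the oxygen to the carbon with the hydrogen. C6-S3 drops to a single bond, and S3 stands between C6 and O4 with no formal charge. The triple bond C1-C7 appears as a ring double bond, and C7 carries oxygen and hydrogen. A reaction energy is the difference between the separate, relaxed molecules of the two sides; all energies are electronic energies in the gas phase; the geometries come from B3LYP-D3(BJ)/def2-SVP and stay the same at both levels. From B3LYP-D3(BJ)/def2-SVP to B3LYP-D3(BJ)/def2-TZVP this step's reaction energy goes from -75.5 kcal/mol to -56.1 kcal/mol, a shift of +19.4 kcal/mol. For this class (679 counted steps), the shift has its median at +19.0 kcal/mol; +17.7 kcal/mol to +20.7 kcal/mol holds eight of ten; this step, one of those counted, lies inside that span. On a further step of the class, the reaction energy at B3LYP-D3(BJ)/def2-TZVP is estimated as the one at B3LYP-D3(BJ)/def2-SVP plus 19.0 kcal/mol, allowing 1.7 kcal/mol (how far that span reaches from its median); what the margin covers is the shift's spread among the counted steps, not the error of either level. This step by the rule: -75.5 kcal/mol plus 19.0 kcal/mol comes to -56.5 kcal/mol; the value computed at B3LYP-D3(BJ)/def2-TZVP is -56.1 kcal/mol; the two values lie 0.4 kcal/mol apart, inside the margin.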